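`COC(=O)CC[N+:9]([B-:6](F)(F)[CH2:5][CH:2]=[CH2:8])=[CH2:3]`

C8-C3 has to form and C5-B6 has to break in the step `COC(=O)CC[N+:9]([B-:6](F)(F)[CH2:5][CH:2]=[CH2:8])=[CH2:3]>>COC(=O)CC[N:9]([B:6](F)F)[CH2:3][CH2:8][CH:2]=[CH2:5]`.

On the left side, B6 carries two fluorine atoms, the allyl chain through C5, and a bond to N9. Formal charges stand on these two atoms, negative on B6 and positive on N9. N9 is joined to C3 by a double bond, and C3 is a methylene end. N9 also bears a two-carbon chain that ends in the methyl ester group. C5 is bonded to C2, and C2 is joined to C8 by a double bond.

On the right side, both formal charges are gone. C3 carries C8, and C8 is joined through C2 to C5. As drawn, C8-C2 drops to a single bond, C2-C5 rises to a double bond, and N9-C3 drops to a single bond. B6 keeps its two fluorine atoms and its bond to N9. The ester chain on N9 stands unchanged in the drawing. Counting from C3 through N9, B6, C5 and C2 to C8 gives six atoms, with C8-C3 as the link that joins the two ends of that count.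

The step drawn here, read from left to right, is a transfer of the allyl group from boron to the imine carbon within the adduct of an allylborane with an imine, over a ring of six, giving an aminoborane.

The bonds to watch along the path are C8-C3 and C5-B6. Unless something else is named, barriers are counted from the minimum at the reactant end of the path and given in electronic energy, in the gas phase, at B3LYP-D3(BJ)/def2-SVP. For the bonds, the bond orders are of Wiberg's kind, in the IAO basis.

Where do C8, C3, C5 and B6 stand near the start of the stretch in which the bonds change? Once 2% of the stretch of the path in which the bonds change lies behind, the electronic energy at B3LYP-D3(BJ)/def2-SVP in the gas phase has come to 1.6 kcal/mol above the minimum at the reactant end of the path; C8-C3 measures 2.71 Å (bond order 0.09), C5-B6 measures 1.66 Å (0.80).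

Where does the transition state lie? The transition state is reached at 41% of the stretch of the path in which the bonds change. The reacting atoms form a ring of six there, a chair.

How high is the barrier? The calculation gives a barrier of 6.0 kcal/mol above the minimum at the reactant end of the path, in electronic energy at B3LYP-D3(BJ)/def2-SVP in the gas phase. Beside it stands a barrier of 9.0 kcal/mol above the minimum at the reactant end of the path, in electronic energy at ωB97M-V/def2-TZVP//B3LYP-D3(BJ)/def2-SVP in the gas phase.

How far have the two bonds changed at the transition state? The two forming and breaking bonds have made 37% of their change in bond order at the transition state, on average: by that measure (under 40% early, over 60% late) it is early; where it lies on the way, in per cent of the stretch, is another measure.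

The path runs in one stage.

What do C8-C3 and C5-B6 look like near the close of the stretch? Once 99% of the stretch of the path in which the bonds change lies behind, the electronic energy at B3LYP-D3(BJ)/def2-SVP in the gas phase has come to 16.8 kcal/mol below the minimum at the reactant end of the path; C8-C3 measures 1.56 Å (bond order 0.96), C5-B6 measures 2.54 Å (0.07). From the point at 99% of that stretch the energy has 5.1 kcal/mol yet to fall to the minimum at the product end of the path. The step has a reaction energy that comes to -21.9 kcal/mol between the minima at the two ends of the path, in electronic energy at B3LYP-D3(BJ)/def2-SVP in the gas phase.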